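I look at the left side of `N#C[C:3]1([C:5](=[O:1])[N-:4][Br:9])CCC1>>N#C[C:3]1([N:4]=[C:5]=[O:1])CCC1.[Br-:9]`. The molecule holds a four-membered carbon ring. C3 is a ring atom, and it carries the cyano group and C5. C5 is a carbonyl carbon, double-bonded to O1 and single-bonded to N4. N4 bears the negative charge and Br9. Now I read across the arrow. C3-N4 forms. C3-C5 breaks. N4-Br9 breaks, and the bromine leaves as an ion. C5-N4 rises to a double bond.

As drawn, from left to right, this step is a Hofmann rearrangement of an N-haloamide anion to an isocyanate and a halide ion.

How high is the saddle point? Which number do I call the barrier? How far does it move as I change the kind of energy? I need a convention before I answer. I take this one: unless something else is named, barriers are counted from the reactant at its lowest located minimum and given in electronic energy, in a conductor-like polarizable continuum model of water, at ωB97M-V/def2-TZVP//B3LYP-D3(BJ)/ma-def2-SVP (with p functions on hydrogen); the geometries were optimised in that medium too.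

I start with the bare electronic energy. The step has a barrier of 25.9 kcal/mol in electronic energy above the reactant at its lowest located minimum at ωB97M-V/def2-TZVP//B3LYP-D3(BJ)/ma-def2-SVP (with p functions on hydrogen) in a conductor-like polarizable continuum model of water.

I add the next term now. Zero-point energy is the vibrational energy that a molecule keeps even at absolute zero. With that term included, the step has a barrier of 23.9 kcal/mol in electronic energy with zero-point energy above the reactant at its lowest located minimum at ωB97M-V/def2-TZVP//B3LYP-D3(BJ)/ma-def2-SVP (with p functions on hydrogen) in a conductor-like polarizable continuum model of water. I also note the shift: going from electronic energy to electronic energy with zero-point energy at B3LYP-D3(BJ)/ma-def2-SVP (with p functions on hydrogen) in a conductor-like polarizable continuum model of water lowers the barrier, counted from the reactant at its lowest located minimum, by 2.0 kcal/mol.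

Next the step shows a barrier of 24.4 kcal/mol in enthalpy above the reactant at its lowest located minimum at ωB97M-V/def2-TZVP//B3LYP-D3(BJ)/ma-def2-SVP (with p functions on hydrogen) in a conductor-like polarizable continuum model of water.

I go on to free energy. Here the calculation gives a barrier of 20.7 kcal/mol in free energy (harmonic, 1 atm) above the reactant at its lowest located minimum at ωB97M-V/def2-TZVP//B3LYP-D3(BJ)/ma-def2-SVP (with p functions on hydrogen) in a conductor-like polarizable continuum model of water. What about the treatment of the low modes? The saddle point now stands at a barrier of 22.2 kcal/mol in free energy (low modes after Grimme, 1 atm) above the reactant at its lowest located minimum at ωB97M-V/def2-TZVP//B3LYP-D3(BJ)/ma-def2-SVP (with p functions on hydrogen) in a conductor-like polarizable continuum model of water. The matching shift is a clause of its own: going from electronic energy to free energy (low modes after Grimme, 1 atm) at B3LYP-D3(BJ)/ma-def2-SVP (with p functions on hydrogen) in a conductor-like polarizable continuum model of water lowers the barrier, counted from the reactant at its lowest located minimum, by 3.7 kcal/mol.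

The standard state is the remaining switch. The harmonic count comes to a barrier of 20.7 kcal/mol in free energy (harmonic, 1 M) above the reactant at its lowest located minimum at ωB97M-V/def2-TZVP//B3LYP-D3(BJ)/ma-def2-SVP (with p functions on hydrogen) in a conductor-like polarizable continuum model of water. The count with the low modes comes to a barrier of 22.2 kcal/mol in free energy (low modes after Grimme, 1 M) above the reactant at its lowest located minimum at ωB97M-V/def2-TZVP//B3LYP-D3(BJ)/ma-def2-SVP (with p functions on hydrogen) in a conductor-like polarizable continuum model of water.

Now the starting point. One species stands left of the arrow, so I have no partners to separate. Where else can the count begin? I move the zero onto the path itself, and the step shows a barrier of 25.9 kcal/mol in electronic energy above the minimum at the reactant end of the path at ωB97M-V/def2-TZVP//B3LYP-D3(BJ)/ma-def2-SVP (with p functions on hydrogen) in a conductor-like polarizable continuum model of water.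

Where does the step lead? The path has a reaction energy of -36.6 kcal/mol in electronic energy between the minima at the two ends of the path at B3LYP-D3(BJ)/ma-def2-SVP (with p functions on hydrogen) in a conductor-like polarizable continuum model of water. It also has a reaction energy of -33.7 kcal/mol in electronic energy between the minima at the two ends of the path at ωB97M-V/def2-TZVP//B3LYP-D3(BJ)/ma-def2-SVP (with p functions on hydrogen) in a conductor-like polarizable continuum model of water.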